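The reaction is `FC(F)(F)[C:5]#[N+:2][N-:3]c1ccccc1.[CH2:4]=[O:9]>>FC(F)(F)[C:5]1=[N:2][N:3](c2ccccc2)[CH2:4][O:9]1`. The step drawn here, read from left to right, is a 1,3-dipolar cycloaddition of a nitrile imine to a carbonyl group. Two bonds have to be made, C5-O9 and N3-C4, and no drawn bond is broken outright. The nitrile imine `FC(F)(F)[C:5]#[N+:2][N-:3]c1ccccc1` is an open chain of three heavy atoms in the sequence C5, N2, N3. C5 is joined to N2 by a triple bond and bears the trifluoromethyl group. N2 carries the formal positive charge. N3 carries the formal negative charge and bears the phenyl ring. The carbonyl compound `[CH2:4]=[O:9]` is formaldehyde, with two hydrogens on C4 and a double bond from C4 to O9. The new bond C5-O9 joins the carbon end of the chain to the carbonyl oxygen. The new bond N3-C4 joins the nitrogen end of the chain to the carbonyl carbon. C5-N2 drops to a double bond, and O9-C4 drops to a single bond. The product `FC(F)(F)[C:5]1=[N:2][N:3](c2ccccc2)[CH2:4][O:9]1` carries no formal charge. Its five-membered ring runs C5, N2, N3, C4, O9 and back to C5. In that ring, C5 has three neighbours: N2, O9 and the carbon of the trifluoromethyl group. N3 also has three: N2, C4 and a carbon of the phenyl ring. C4 is a methylene between N3 and O9, and N2 has no substituent. Nothing was optimised in a solvent model: the gas-phase geometries are kept, and the energy in such a model is computed on them as they are; the level is B3LYP-D3(BJ)/def2-SVP throughout, and the kind of energy is electronic; as its zero a barrier has the separated molecules. For this step a barrier of 2.7 kcal/mol in the gas phase stands beside one of 4.7 kcal/mol in a conductor-like polarizable continuum model of acetonitrile; that makes a shift of +2.0 kcal/mol. With 54 steps of this class counted, the shifts centre on a median of +2.9 kcal/mol, with eight of ten inside +1.8 kcal/mol to +4.0 kcal/mol; this step belongs to those counted and lies within that span. Turning to a further step of this class, add 2.9 kcal/mol to the value in the gas phase, and the result estimates that step's barrier in the conductor-like model of acetonitrile, plus or minus 1.1 kcal/mol, the span's greatest distance from the median; the margin speaks of the shift alone and leaves open whether the continuum model is right. Worked through for this step, 2.7 kcal/mol plus 2.9 kcal/mol equals 5.6 kcal/mol; in the conductor-like model of acetonitrile the calculation finds 4.7 kcal/mol; the two lie 0.9 kcal/mol apart, inside the margin; had nothing been added, 2.0 kcal/mol would lie between the two.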